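How long has the breaking bond become by the time this molecule stands at its saddle point? Start from the drawing: `C[C@:8]1(Cl)[CH:7]=[CH:3][C:1]1=O>>C/[C:8](Cl)=[CH:7]\[CH:3]=[C:1]=O`. As drawn, from left to right, this step is an electrocyclic ring opening of a cyclobutenone to a vinylketene.

The reactant is a four-membered ring that carries a carbonyl group and one ring double bond. C1 holds the carbonyl oxygen, C3 and C7 share the double bond, and C8 bears a methyl group and a chlorine atom. The methyl group and the chlorine stay on C8 in the product, where a chain runs from C8 through C7 and C3 to C1, and C1 ends in the oxygen. C1-C8 is the one bond that breaks, and none forms. C7-C8 rises to a double bond, C1-C3 rises to a double bond, and C3-C7 drops to a single bond.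

A sceptic needs several things from the calculation. Does the breaking bond stretch alone, or do its neighbours in the ring already show new orders at the top? Does either end of the breaking bond pick up charge? And what does the passage cost?

The length comes at once: the calculation has C1-C8 at 1.58 Å at the reactant end of the path and C1-C8 at 2.11 Å at the transition state. A length leaves the bonding open, and bonding needs a definition. The charges are IAO charges and the bond orders are of Wiberg's kind, in the IAO basis, at B3LYP-D3(BJ)/def2-SVP. The breaking bond keeps a C1-C8 bond order of 0.39 at the transition state, and C1-C8 stands at 60% of its change in bond order.

What of the neighbours? The same structure carries a C1-C3 bond order of 1.33, a C7-C8 bond order of 1.32 and a C3-C7 bond order of 1.43. Do these changes come in separate stretches of the path? Along the path the bonds change in one stage. Where, then, does the structure lie between reactant and product? This is a late transition state.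

Now the two ends of the breaking bond. The carbonyl carbon carries 0.37 e on C1 at the reactant end of the path and 0.39 e on C1 at the transition state. The carbon with the chlorine and the methyl group carries 0.01 e on C8 at the reactant end of the path and -0.06 e on C8 at the transition state.

Only the cost remains, and an energy needs its terms stated. Energies are given in electronic energy at PBE0-D3(BJ)/def2-TZVP//B3LYP-D3(BJ)/def2-SVP in the gas phase and a barrier is counted from the minimum at the reactant end of the path, unless something else is named. How high is the climb, and does the answer hang on the functional? On the geometries optimised at B3LYP-D3(BJ)/def2-SVP, the saddle point's and those of the minima on both sides, the barrier in electronic energy above the minimum at the reactant end of the path in the gas phase comes to 25.4 kcal/mol at B3LYP-D3(BJ)/def2-SVP, 24.0 kcal/mol at B3LYP-D3(BJ)/def2-TZVP, 28.5 kcal/mol at M06-2X/6-311+G(d,p), 28.8 kcal/mol at ωB97M-V/def2-TZVP and 26.5 kcal/mol at PBE0-D3(BJ)/def2-TZVP. What does a continuum of acetonitrile do to it? The barrier, counted from the reactant at its lowest located minimum, rises by 2.1 kcal/mol on the way from the gas phase into the SMD (solvation model based on density) continuum model of acetonitrile, at B3LYP-D3(BJ)/def2-SVP, in electronic energy. And where does the step end? The path closes with a -2.3 kcal/mol reaction energy between the minima at the two ends of the path, in electronic energy at PBE0-D3(BJ)/def2-TZVP//B3LYP-D3(BJ)/def2-SVP in the gas phase.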